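`O=C1CC[N+:1](=[CH2:2])[N-:6]1.C[C:8](C)=[CH2:9]`

Notes to self, starting with the drawing. C2 is a methylene end, doubly bonded to the ring nitrogen N1. N6 is the ring atom next to N1, and its other ring neighbour is the carbonyl carbon, so a carbonyl group sits directly on one reacting atom. The remainder of that ring is two methylene groups, running from the carbonyl carbon back to N1. The plus sign sits on N1 and the minus sign on N6. On the other molecule, C8 carries two methyl groups, C9 carries two hydrogens, and the double bond joins C8 and C9. The reaction as drawn: `O=C1CC[N+:1](=[CH2:2])[N-:6]1.C[C:8](C)=[CH2:9]>>C[C:8]1(C)[N:6]2C(=O)CC[N:1]2[CH2:2][CH2:9]1`.

As drawn, from left to right, this step is a 1,3-dipolar cycloaddition of an azomethine imine to an alkene.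

Reading across the arrow: C2-C9 forms and N6-C8 forms. C2-N1 drops to a single bond, and C9-C8 drops to a single bond. In the product, C8 is bonded to N6, to C9 and to its two methyl groups, and C2 sits between N1 and C9. N1 stays bonded to N6 in the drawing, and the carbonyl group stays on N6. The product has two five-membered rings, and they share the nitrogen-nitrogen bond. The drawing settles which atoms end up bonded. Energies and the place of the transition state on the path have to come from the calculation.

Bookkeeping: the charges are IAO charges and the bond orders are of Wiberg's kind, in the IAO basis. Also, the setting, unless another is named: electronic energy, B3LYP-D3(BJ)/def2-SVP, the gas phase, with a barrier measured from the complex of the two partners.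

Two pairs of atoms to watch: C2 with C9, and N6 with C8. 2% into the stretch of the path in which the bonds change, the electronic energy at B3LYP-D3(BJ)/def2-SVP in the gas phase stands at 5.2 kcal/mol above the complex of the two partners; C2-C9 is 2.71 Å long (bond order 0.07), N6-C8 is 2.74 Å long (0.04).

Where along the path does the transition state lie? The transition state comes at 38% of the stretch of the path in which the bonds change.

And how high does the climb go? The calculation finds a 12.5 kcal/mol barrier above the complex of the two partners, in electronic energy at B3LYP-D3(BJ)/def2-SVP in the gas phase. Beside it stands a 16.4 kcal/mol barrier above the complex of the two partners, in electronic energy at ωB97M-V/def2-TZVP//B3LYP-D3(BJ)/def2-SVP in the gas phase.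

Is this transition state early or late? At the transition state the two forming bonds stand, on average, at 33% of their change in bond order; under 40% counts as early and over 60% as late, so it is early; the per cent of the stretch measures something else, the place on the way. The path runs in one stage.

Now C2 and C9 again, and N6 with C8. 76% into the stretch of the path in which the bonds change, the electronic energy at B3LYP-D3(BJ)/def2-SVP in the gas phase stands at 6.8 kcal/mol below the complex of the two partners; C2-C9 is 1.59 Å long (bond order 0.94), N6-C8 is 1.99 Å long (0.61). The path goes on beyond the point at 76% of that stretch: the energy there is still 28.0 kcal/mol above the minimum at the product end of the path. The step has a reaction energy of -34.8 kcal/mol between the minima at the two ends of the path, in electronic energy at B3LYP-D3(BJ)/def2-SVP in the gas phase.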